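In `C[CH2:1][OH:8].COC(=O)C[N:7]=[CH2:6]>>C[CH:1]=[O:8].COC(=O)C[NH:7][CH3:6]`, C1 carries a methyl group, the hydroxyl oxygen O8 and H1, while C6 is a methylene end joined by a double bond to N7, and N7 carries a methylene group that leads to the ester group. On the right, C1 and O8 stand in `C[CH:1]=[O:8]`, and N7 and C6 stand in `[CH3:6][NH:7]CC(=O)OC`. Two bonds form, H1-C6 and H8-N7, and two break, H1-C1 and O8-H8. C1-O8 rises to a double bond, and C6-N7 drops to a single bond. The step drawn here, read from left to right, is an uncatalysed transfer of two hydrogens from an alcohol to an imine.

From the structures one would expect a single stage, with both hydrogens in flight at one transition state. The forecaster reasoned that the motion of H1 would be the demanding part. The forecaster expected H1-C1 to stretch ahead of the growth of H1-C6, because the old bond should lengthen before the new one gains strength. The forecaster judged the overall change close to thermoneutral, so the transition state should sit near the middle of the path. The forecaster guessed a value for the barrier above the complex of the two partners.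

Now to the calculation. Unless something else is named, barriers are counted from the complex of the two partners and given in electronic energy, in the gas phase, at B3LYP-D3(BJ)/def2-SVP. Bond orders are Wiberg bond orders in the IAO basis and charges are IAO charges. H1 and H8 are the atoms to watch, each passing from one heavy atom to another. Look at them on the climb: at 5% of the stretch of the path in which the bonds change, the electronic energy at B3LYP-D3(BJ)/def2-SVP in the gas phase is 10.5 kcal/mol above the complex of the two partners, with H1-C6 at 1.93 Å (bond order 0.05), H8-N7 at 1.67 Å (0.14), H1-C1 at 1.11 Å (0.89), O8-H8 at 0.99 Å (0.74). The blind forecast that the path would run in one stage holds: the path has a single stage.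

Where does the transition state lie? The transition state is reached at 47% of the stretch of the path in which the bonds change. The blind forecast that the transition state would be central holds: at the transition state the four forming and breaking bonds stand, on average, at 47% of their change in bond order; under 40% counts as early and over 60% as late, so it is central; the per cent of the stretch measures something else, the place on the way.

How do the bonds to H1 and H8 compare at that point? O8-H8 is further along than H1-C1 at the transition state, and H1-C1 and H1-C6 are about equally far along at the transition state. For H1 alone, H1-C1 is half changed at 53% of the stretch of the path in which the bonds change, and H1-C6 is half changed at 54% of that stretch. As for the sequence of those two bonds, the blind forecast that H1-C1 would change before H1-C6 along the path stays open: the calculation does not settle it.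

How high is the climb? The calculation returns a 34.4 kcal/mol barrier above the complex of the two partners, in electronic energy at ωB97M-V/def2-TZVP//B3LYP-D3(BJ)/def2-SVP in the gas phase. Beside it stands a 27.9 kcal/mol barrier above the complex of the two partners, in electronic energy at B3LYP-D3(BJ)/def2-SVP in the gas phase. The blind forecast of 32.0 kcal/mol for the barrier in electronic energy above the complex of the two partners at B3LYP-D3(BJ)/def2-SVP in the gas phase turned out 4.1 kcal/mol too high.

H1 and H8 are worth a second look: at 76% of the stretch of the path in which the bonds change, the electronic energy at B3LYP-D3(BJ)/def2-SVP in the gas phase is 10.4 kcal/mol above the complex of the two partners, with H1-C6 at 1.14 Å (bond order 0.81), H8-N7 at 1.03 Å (0.81), H1-C1 at 1.69 Å (0.13), O8-H8 at 1.63 Å (0.10). From the point at 76% of that stretch the energy has 17.0 kcal/mol yet to fall to the minimum at the product end of the path. Overall the calculation gives a reaction energy of -6.6 kcal/mol between the minima at the two ends of the path, in electronic energy at B3LYP-D3(BJ)/def2-SVP in the gas phase. At this level, and between these minima, the step is more downhill than the forecaster's guess of close to thermoneutral.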